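`FC(F)(F)[C:5](=[NH:4])[O:3][CH2:8]/[CH:6]=[CH:1]\c1ccccc1Cl`

N4-C1 has to form and O3-C8 has to break in the reaction as drawn: `FC(F)(F)[C:5](=[NH:4])[O:3][CH2:8]/[CH:6]=[CH:1]\c1ccccc1Cl>>FC(F)(F)[C:5]([NH:4][C@H:1](c1ccccc1Cl)[CH:6]=[CH2:8])=[O:3]`. As drawn, from left to right, this step is a [3,3]-sigmatropic rearrangement of an allylic imidate to an amide (the Overman type). The reactant, `[NH:4]=[C:5]([O:3][CH2:8]/[CH:6]=[CH:1]\c1ccccc1Cl)C(F)(F)F`, is an imidate: C5 bears a trifluoromethyl group, is double-bonded to N4, which carries one hydrogen, and is single-bonded to O3. O3 is joined to the methylene carbon C8, and C8 is joined to C6 of the carbon-carbon double bond C6-C1. C6 and C1 each have one hydrogen, and C1 bears an ortho-chlorophenyl group; across C6-C1, as drawn, C8 and that aryl group stand cis to each other. The product, `[CH2:8]=[CH:6][C@H:1]([NH:4][C:5](=[O:3])C(F)(F)F)c1ccccc1Cl`, is an amide in which C5 bears the trifluoromethyl group, the carbonyl oxygen O3 and N4, while N4 carries one hydrogen and C1. C1 is a stereocentre, drawn as a single configuration, with hydrogen, N4, the aryl group and C6 as its four substituents; C6 is the inner carbon of a vinyl group whose terminal methylene is C8. On the product side N4-C1 is the new bond, and O3-C8 is gone. In the same step, C5-O3 rises to a double bond and C8-C6 rises to a double bond, while N4-C5 drops to a single bond and C6-C1 drops to a single bond. Both levels are run on one set of geometries, from B3LYP-D3(BJ)/def2-SVP; each reaction energy is taken between the reactant and the product, each at its lowest located minimum; the comparison is of electronic energies in the gas phase. The reaction energy of this step is -16.3 kcal/mol at B3LYP-D3(BJ)/def2-SVP, -14.8 kcal/mol at B3LYP-D3(BJ)/def2-TZVP; the shift is +1.5 kcal/mol. In this class, with 279 steps counted, the median shift is +1.6 kcal/mol, with eight of ten between +0.6 kcal/mol and +2.5 kcal/mol; this step is among those counted and lies inside that span. As to a further step of the class, add 1.6 kcal/mol to its reaction energy at B3LYP-D3(BJ)/def2-SVP to estimate the one at B3LYP-D3(BJ)/def2-TZVP; the margin is 1.0 kcal/mol (how far the span above reaches from its median); that margin is on the change of level alone. This step by the rule: -16.3 kcal/mol plus 1.6 kcal/mol comes to -14.7 kcal/mol; the calculation at B3LYP-D3(BJ)/def2-TZVP has -14.8 kcal/mol, 0.1 kcal/mol away, inside the margin.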